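`CCOC(=O)[C@@H]1[C@H](C)[C@H:2]2[N:5]=[N:3][C@@H:6]1[CH:8]=[N:9]2`

On the ring carbon next to C6 in `CCOC(=O)[C@@H]1[C@H](C)[C@H:2]2[N:5]=[N:3][C@@H:6]1[CH:8]=[N:9]2>>CCOC(=O)[C@@H]1[C@H](C)[CH:2]=[N:9][CH:8]=[CH:6]1.[N:3]#[N:5]` sits an ethyl ester group, and on the ring carbon next to C2 sits a methyl group; these two substituted carbons are bonded to each other. The reactant is one neutral molecule in which C2 and C6, each carrying one hydrogen, are linked by three short chains. One chain is that pair of substituted carbons. The second is N5 and N3, joined by a double bond, with N5 on C2 and N3 on C6; neither of these nitrogens carries a substituent. The third is C8 and N9, also joined by a double bond, with C8 on C6 and N9 on C2. In the step, C6-N3 breaks and N5-C2 breaks, and N3-N5 becomes the triple bond of a free dinitrogen molecule. What remains is a six-membered ring of C2, N9, C8, C6 and the two substituted carbons, in which C2-N9 rises to a double bond, C6-C8 rises to a double bond and N9-C8 drops to a single bond.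

A card (the numbers of one class's reactions, counted together) of this reaction's class rests on 30 reactions that we have computed ourselves; each is, as drawn, a retro-Diels-Alder loss of dinitrogen from the bridged adduct of an azine and an alkene or allene; all of them start from the adduct of 3-methyl-1,2,4,5-tetrazine, pyridazine or a 1,2,4-triazine, and a monosubstituted alkene, a 1,2-disubstituted alkene, a 1,1-disubstituted alkene or a cyclopropene; in all they have 13 to 15 non-hydrogen atoms. At ωB97M-V/def2-TZVP//B3LYP-D3(BJ)/def2-SVP in the gas phase, all energies are electronic; a barrier counts from the minimum at the reactant end of the path. The barriers on the card centre on a median of 10.2 kcal/mol and, for eight of ten, stay between 9.3 kcal/mol and 12.6 kcal/mol. For a member left out, the estimate by the others' median lies 1.1 kcal/mol from its calculated barrier on the mean; it comes within two kcal/mol for 83% of the members. For this reaction the estimate, the median of the other members, is 10.2 kcal/mol. Computed, this reaction's barrier comes to 12.3 kcal/mol. Among the card's barriers this one lies inside the span that holds eight of ten. The estimate is 2.1 kcal/mol too low; this miss is larger than the card's mean error, 1.1 kcal/mol. The two breaking bonds go by length on the card: the shorter of each reaction with the shorter ones, the longer with the longer; at the saddle point, eight of ten of the card's reactions show the shorter breaking bond (N5-C2 here) at 1.77 Å to 1.81 Å; estimate 1.80 Å, calculation 1.79 Å; eight of ten of the card's reactions show the longer breaking bond (C6-N3 here) at 1.83 Å to 1.88 Å; estimate 1.84 Å, calculation 1.89 Å.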